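`C[c:3]1[n:4][n:6][n:2](-c2ccccc2-c2ccc(Cl)cc2)[n:8]1`

Student: How high is the barrier for this tetrazole to lose dinitrogen, and how much does that number depend on the level of theory?

Tutor: Start with the bonds. C3-N4 and N2-N6 have to break, and no bond forms between atoms that were apart, in the step as drawn: `C[c:3]1[n:4][n:6][n:2](-c2ccccc2-c2ccc(Cl)cc2)[n:8]1>>C[C:3]#[N+:8][N-:2]c1ccccc1-c1ccc(Cl)cc1.[N:4]#[N:6]`. On the left stands a five-membered ring of C3, N4, N6, N2 and N8, with a methyl group on C3. N2 carries a phenyl ring that bears a para-chlorophenyl group at its ortho position. On the right the atoms C3, N8 and N2 form an open chain. C3-N8 is drawn triple there, with a formal plus charge on N8 and a formal minus charge on N2, and N6-N4 is the triple bond of the departing dinitrogen. As drawn, from left to right, this step is a loss of dinitrogen from a 2-substituted tetrazole to a nitrile imine.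

The saddle point and the minima on both sides were optimised at B3LYP-D3(BJ)/def2-SVP, and every other level here is a single point on those geometries. So there are three things to ask. What does each change of level do to the barrier? How high is the barrier at each level? And where do the two products lie relative to the tetrazole?

For the numbers, what follows is electronic energy at B3LYP-D3(BJ)/def2-SVP in the gas phase, with each barrier counted from the reactant at its lowest located minimum, wherever nothing else is named.

Take the shifts ahead of the barriers, beginning with the level that keeps the basis set of the geometry. Going from B3LYP-D3(BJ)/def2-SVP to ωB97X-D/def2-SVP//B3LYP-D3(BJ)/def2-SVP, in electronic energy in the gas phase, raises the barrier, counted from the reactant at its lowest located minimum, by 11.1 kcal/mol. Now the remaining level, whose basis set differs as well. Going from B3LYP-D3(BJ)/def2-SVP to ωB97M-V/def2-TZVP//B3LYP-D3(BJ)/def2-SVP, in electronic energy in the gas phase, raises the barrier, counted from the reactant at its lowest located minimum, by 8.6 kcal/mol.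

Next, the barriers themselves, in the same order. At the level of the geometry, the ring has to pass a barrier of 36.7 kcal/mol above the reactant at its lowest located minimum, in electronic energy at B3LYP-D3(BJ)/def2-SVP in the gas phase. The first single point places the saddle point at a barrier of 47.8 kcal/mol above the reactant at its lowest located minimum, in electronic energy at ωB97X-D/def2-SVP//B3LYP-D3(BJ)/def2-SVP in the gas phase. The second single point places it at a barrier of 45.3 kcal/mol above the reactant at its lowest located minimum, in electronic energy at ωB97M-V/def2-TZVP//B3LYP-D3(BJ)/def2-SVP in the gas phase.

Now the two ends of the step, the open chain plus dinitrogen set against the tetrazole. The geometry's own level yields a reaction energy that comes to 19.0 kcal/mol between the separate, relaxed molecules of the two sides, in electronic energy at B3LYP-D3(BJ)/def2-SVP in the gas phase. The first single point yields a reaction energy that comes to 25.6 kcal/mol between the separate, relaxed molecules of the two sides, in electronic energy at ωB97X-D/def2-SVP//B3LYP-D3(BJ)/def2-SVP in the gas phase. The second single point yields a reaction energy that comes to 20.4 kcal/mol between the separate, relaxed molecules of the two sides, in electronic energy at ωB97M-V/def2-TZVP//B3LYP-D3(BJ)/def2-SVP in the gas phase.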